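Colleague, how high is the barrier to turning the amide in this compound, and what shape does the molecule take at the top? Here is the drawing: `C[c:5]1ccs[c:4]1[C:3]([NH:1][c:7]1cn2nc(Oc3cccc(NC(=O)c4cccc(F)c4)c3)ccc2n1)=[O:2]`. The motion is a rotation around the bond from carbon to nitrogen in an N-aryl amide. Take C3-N1 as the axis. OrbMol v2 (a neural network potential) gave geometries and energies.

At one end of the axis sits C3, the carbonyl carbon, with O2 double-bonded to it and C4 beside it. C4 belongs to a five-membered thiophene ring and is bonded to the ring sulfur, while C5, its other ring neighbour, carries a methyl group. At the other end sits N1, which carries H1 and C7. C7 is a carbon of a five-membered ring fused to a six-membered ring, both with nitrogens in them. From the six-membered ring an ether oxygen leads to a benzene ring, and from there a second amide leads on to a fluorobenzene ring.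

The drawing leaves several things open. Which group faces O2 at each end of the turn? How far do the torsions travel? Does C3-N1 stretch on the way up? Does N1 stay flat or fold into a pyramid? Does the carbonyl feel the turn? Does the thiophene ring sit still meanwhile? And where does the end form lie against the start?

In the first minimum C7 stands on the side of O2, and in the second minimum H1 does. The torsion angle O2-C3-N1-H1 moves from about 170° in the first minimum to 67° at the transition state and to about 10° in the second minimum. The dihedral angle O2-C3-N1-C7 is about 0° in the first minimum, -60° at the saddle and about -155° in the second minimum. At the transition state C7 and H1 straddle the carbonyl plane and lean toward O2. C3-N1 passes from 1.37 Å in the first minimum to 1.45 Å in the transition structure and to 1.37 Å in the second minimum. The sum of the three bond angles at N1 is 360° in the first minimum, about 340° in the transition structure and 358° in the second minimum. C3-O2 is 1.22 Å in the first minimum, 1.21 Å at the transition state and 1.22 Å in the second minimum. C4-C3 turns as well on the way. At the saddle point the departure from flat about C4-C3 comes to about 0°; it is about 25° in the first minimum and about 40° in the second minimum. C3-C4 runs from 1.48 Å through 1.46 Å at the saddle to 1.48 Å. OrbMol v2 imitates ωB97M-V/def2-TZVPD. Now for the energies. Energies are gas-phase electronic energy, counted from the starting form. The turn passes over a saddle point 14.5 kcal/mol above the start. One starting conformer stands behind the barrier. The end lies 5.7 kcal/mol above the start. The end form sits behind a return barrier of 8.8 kcal/mol. Only one of the two paths over the top was computed.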